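The step as drawn: `CC[C:3]#[N+:4][N-:6]c1ccccc1.CS[C:8]#[CH:2]>>CC[c:3]1[n:4][n:6](-c2ccccc2)[cH:2][c:8]1SC`. As drawn, from left to right, this step is a 1,3-dipolar cycloaddition of a nitrile imine to an alkyne. Two bonds have to be made, C3-C8 and N6-C2, and the drawing calls for breaking none of the bonds of either reactant outright. On the left stand two molecules. The nitrile imine is a chain of three heavy atoms, with a triple bond from C3 to N4 and a single bond from N4 to N6. N4 carries the formal positive charge and N6 the formal negative charge. An ethyl group sits on C3, and a phenyl group sits on N6. The alkyne has its triple bond between C8 and C2. C8 bears a methylthio group, attached through sulfur, and C2 bears a hydrogen. On the right stands one molecule, a pyrazole: a five-membered ring of three carbons and two nitrogens, running C3, N4, N6, C2, C8 and closing through the C3-C8 bond. Neither formal charge appears in it. The triple bonds of both reactants are gone, and C3-N4 and C8-C2 are drawn as ring bonds. N4 carries no group beyond its two ring neighbours. The drawing pairs C3 with the carbon that bears sulfur, and N6 with the carbon that bears hydrogen. All the atoms of both reactants stand in this one product. Reaction energies are differences between the separate, relaxed molecules of the two sides; the comparison is of electronic energies in the gas phase; both levels are run on one set of geometries, from B3LYP-D3(BJ)/def2-SVP. The reaction energy of this step is -104.0 kcal/mol at M06-2X/def2-TZVP, -109.2 kcal/mol at ωB97M-V/def2-TZVP: the reaction energy shifts by -5.2 kcal/mol. Within the class, over 384 counted steps, shifts run from -5.1 kcal/mol to -3.1 kcal/mol in eight cases of ten, with a median of -4.0 kcal/mol; this step, one of those counted, lies under that span. On a further step of the class, the estimate of the reaction energy at ωB97M-V/def2-TZVP is the value at M06-2X/def2-TZVP less 4.0 kcal/mol, allowing 1.1 kcal/mol (how far that span reaches from its median); such a margin covers the move from one level to the other and says nothing of the error left at the second. This step by the rule: -104.0 kcal/mol less 4.0 kcal/mol comes to -108.0 kcal/mol; the value computed at ωB97M-V/def2-TZVP is -109.2 kcal/mol, a gap of 1.2 kcal/mol, outside the margin.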